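In `[CH:8]#[N+:4][CH2-:1].N#CC[CH:3]=[CH2:2]>>N#CC[C@H:3]1[CH:8]=[N:4][CH2:1][CH2:2]1`, the chain C8, N4, C1 of `[CH:8]#[N+:4][CH2-:1]` adds across the terminal double bond of `[CH2:2]=[CH:3]CC#N`. Two bonds form in the same step, C8-C3 and C1-C2, and C3-C2 drops to a single bond while C8-N4 drops from a triple to a double bond. The product `N#CC[C@H:3]1[CH:8]=[N:4][CH2:1][CH2:2]1` holds a five-membered ring with one nitrogen in it. As drawn, C8 carries a hydrogen, C1 is a methylene end, C2 is the terminal carbon of the alkene, and C3 bears the cyanomethyl arm. The one change sits directly on C8, an atom that gains a bond: in `[CH2-][N+]#Cc1ccc(F)cc1` a 4-fluorophenyl group stands there in place of the hydrogen, and the reaction leads to `N#CC[C@H]1CCN=C1c1ccc(F)cc1`. The fluorine lies further off, at the far end of the ring. The alkene partner is the same in both members.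

From these structures the forecaster reasoned that the ring would conjugate with the carbon-nitrogen triple bond and spread electron density out of the three-atom chain, and that this would stabilise the separated molecule. It reasoned that part of this gain would be lost as C8 rehybridised on the way to the transition state. The ring should also twist out of conjugation to let C3 approach, and a contact with the cyanomethyl arm should push the aryl case upward. The forecaster concluded that the hydrogen member would have the lower barrier, and it guessed a clear gap between the two members.

Unless something else is named, barriers are counted from the separated molecules and given in electronic energy, in the gas phase, at ωB97M-V/def2-TZVP//B3LYP-D3(BJ)/def2-SVP. The blind forecast that the hydrogen member would have the lower barrier does not hold: the barrier in electronic energy above the separated molecules at ωB97M-V/def2-TZVP//B3LYP-D3(BJ)/def2-SVP in the gas phase for the hydrogen member, 5.0 kcal/mol, is higher than that for the 4-fluorophenyl member, 3.7 kcal/mol. On the size of the gap, the blind forecast of 4.0 kcal/mol for the gap by which the hydrogen member would lie below the other, both barriers taken in electronic energy above the separated molecules at ωB97M-V/def2-TZVP//B3LYP-D3(BJ)/def2-SVP in the gas phase, came out 5.3 kcal/mol too large. Between the two members, the barrier in electronic energy above the separated molecules at ωB97M-V/def2-TZVP//B3LYP-D3(BJ)/def2-SVP in the gas phase of the 4-fluorophenyl member lies 1.3 kcal/mol below that of the hydrogen member.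

What do the two saddle points look like? The bond orders are of Wiberg's kind, in the IAO basis, at B3LYP-D3(BJ)/def2-SVP. The new group stands on C8, and the bond to look at then is C8-C3, with C1-C2 at the other end of the chain. The optimised structures show 2.42 Å for C8-C3 and 2.40 Å for C1-C2 at the transition state of the hydrogen member, against 2.43 Å for C8-C3 and 2.46 Å for C1-C2 at the transition state of the 4-fluorophenyl member. The two members are about the same in the C8-C3 distance, the mean share of their change in bond order that the two forming bonds have made and the synchronicity, all at the transition state. At the methylene end, C1-C2 at the transition state of the hydrogen member, 2.40 Å, is shorter than that bond at the transition state of the 4-fluorophenyl member, 2.46 Å. How evenly do the two bonds change within each member? C1-C2 and C8-C3 are about equally far along at the transition state of the hydrogen member, and C1-C2 and C8-C3 are about equally far along at the transition state of the 4-fluorophenyl member. As for the place of the saddle point on the path, the transition state is early in both members.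

Where does the step end? With the ring closed, the reaction energy in electronic energy between the separate, relaxed molecules of the two sides at ωB97M-V/def2-TZVP//B3LYP-D3(BJ)/def2-SVP in the gas phase for the 4-fluorophenyl member, -78.0 kcal/mol, is lower than that for the hydrogen member, -76.2 kcal/mol. A second pair of barriers completes the comparison: the barrier in electronic energy above the separated molecules at B3LYP-D3(BJ)/def2-SVP in the gas phase for the hydrogen member, 2.4 kcal/mol, is higher than that for the 4-fluorophenyl member, 0.5 kcal/mol.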